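`C=CC[N+:7](=[CH2:9])[O-:5].C[C:8]#[CH:2]>>C=CC[N:7]1[CH2:9][C:8](C)=[CH:2][O:5]1`

`C=CC[N+:7](=[CH2:9])[O-:5].Br[C:8]#[CH:2]>>C=CC[N:7]1[CH2:9][C:8](Br)=[CH:2][O:5]1`

Read from left to right, both reactions drawn here are of one class: each is a 1,3-dipolar cycloaddition of a nitrone to an alkyne.

Same nitrone in both: `C=CC[N+:7](=[CH2:9])[O-:5]`, with N7 formally positive, O5 formally negative, C9 a methylene end double-bonded to N7, and an allyl group on N7 that no drawn bond change touches. Its partner is a terminal alkyne whose C2 carries hydrogen: `[CH:2]#[C:8]C` in the methyl member, `[CH:2]#[C:8]Br` in the bromo member. Both reactions make the same two new bonds, C9-C8 and O5-C2. No bond breaks outright. C9-N7 drops to a single bond, and C8-C2 is triple on the left and double on the right. The one change is the group on C8: a methyl group in the methyl member, a bromine atom in the bromo member. It sits directly on a reacting atom, one that takes on the new bond to C9. Products: five-membered rings of N7, C9, C8, C2 and O5, neutral as drawn, `C=CCN1CC(C)=CO1` for the methyl member and `C=CCN1CC(Br)=CO1` for the bromo member.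

No structure is optimised anew for either level: the geometries are those of B3LYP-D3(BJ)/def2-SVP; the kind of energy and the medium stay the same throughout: electronic energy, in the gas phase; gaps of 1.0 kcal/mol or less are left uncalled; for either member a barrier is the height above the separated molecules.

For the methyl member the barrier at B3LYP-D3(BJ)/def2-SVP is 10.3 kcal/mol, for the bromo member it is 7.2 kcal/mol: the two lie 3.1 kcal/mol apart, and the bromo member has the lower barrier.

At ωB97M-V/def2-TZVP the calculation gives 15.1 kcal/mol for the methyl member and 12.2 kcal/mol for the bromo member: the two lie 2.9 kcal/mol apart, and the bromo member has the lower barrier.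

With the change of level the methyl member's barrier moves by +4.8 kcal/mol and the bromo member's by +5.0 kcal/mol; the gap between the two, counted as the bromo member's barrier less the methyl member's, changes from -3.1 kcal/mol to -2.9 kcal/mol, by 0.2 kcal/mol.

Across 258 counted pairs of 264 reactions in this class, a single barrier moves by a median of 4.9 kcal/mol, the gap of a pair by a median of 0.5 kcal/mol, signs left aside; eight of ten gaps keep within 1.0 kcal/mol; among the 180 pairs with a called gap at B3LYP-D3(BJ)/def2-SVP the order is the same at ωB97M-V/def2-TZVP for 148, the other way round for 1 and too close to call for 31; this pair is one of those counted.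

If a further pair of this class is in question, what the gap is at B3LYP-D3(BJ)/def2-SVP serves as the estimate at ωB97M-V/def2-TZVP, and 1.0 kcal/mol is what eight of ten keep within; a single barrier is another matter: its median move, 4.9 kcal/mol, is at least twice the gap's, 0.5 kcal/mol; the 1.0 kcal/mol comes from the spread of the gaps' moves and holds nothing of the error of either level.

This pair's gap moves by 0.2 kcal/mol, within the 1.0 kcal/mol that eight of ten keep; the order of the two holds, with the bromo member the lower at B3LYP-D3(BJ)/def2-SVP as at ωB97M-V/def2-TZVP.

How often such an estimate holds was counted on some computed cases of the class; for further cases it may hold less often.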